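`O=c1o[cH:6][cH:8][cH:9][c:1]1F.C[C:5]#[C:7]Br>>C[C:5]1=[C:7](Br)[C@@H:6]2OC(=O)[C@@:1]1(F)[CH:9]=[CH:8]2`

`O=c1o[cH:6][cH:8][cH:9][c:1]1F.CO[C:7]#[C:5]C>>CO[C:7]1=[C:5](C)[C@:1]2(F)C(=O)O[C@H:6]1[CH:8]=[CH:9]2`

The two reactions drawn here belong to one class: read from left to right, each is a Diels-Alder reaction of a 2-pyrone with an alkyne.

One swap separates the two drawings: C7 of the alkyne carries a bromine atom in the bromo member and a methoxy group in the methoxy member. Everything else is shared. The pyrone is a six-membered ring with one ring oxygen and a carbonyl carbon beside it. The fluorine stands on C1, next to that carbonyl carbon, and C6, C8 and C9 each carry a hydrogen. C6 is bonded to the ring oxygen. The alkyne is the C5-C7 triple bond, with a methyl group on C5. In both members two bonds form, C1-C5 and C6-C7, and no bond breaks. C1-C9 and C8-C6 each drop to a single bond, C9-C8 rises to a double bond, and C5-C7 ends as a double bond. The changed group stands directly on a reacting atom: C7 is the alkyne carbon that takes the new bond to C6. Each product is a bridged bicycle with C1 and C6 as bridgeheads, joined by three two-atom bridges: C5-C7, C9-C8, and the ester unit of carbonyl carbon and ring oxygen.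

Gaps of 1.0 kcal/mol or less are left uncalled; all barriers here are electronic energies in the gas phase; both members' barriers are counted from the separated molecules; the geometries come from B3LYP-D3(BJ)/def2-SVP for both levels.

The bromo member's barrier stands at 25.6 kcal/mol and the methoxy member's at 24.0 kcal/mol at B3LYP/def2-SVP; the methoxy member's is the lower by 1.6 kcal/mol.

For the bromo member the barrier at B3LYP-D3(BJ)/def2-SVP is 15.7 kcal/mol, for the methoxy member it is 14.8 kcal/mol: the two lie 0.9 kcal/mol apart, too close to call.

With the change of level the bromo member's barrier moves by -9.9 kcal/mol and the methoxy member's by -9.2 kcal/mol; taken as the methoxy member's barrier less the bromo member's, the gap is -1.6 kcal/mol at B3LYP/def2-SVP and -0.9 kcal/mol at B3LYP-D3(BJ)/def2-SVP, a move of 0.7 kcal/mol.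

Among 533 counted pairs that 315 reactions of the class form, a gap moves by 0.9 kcal/mol in the median where a barrier moves by 9.3 kcal/mol (sizes alone), and by 2.0 kcal/mol or less in eight pairs of ten; 329 of the pairs have a gap that is called at B3LYP/def2-SVP: at B3LYP-D3(BJ)/def2-SVP the order is kept in 238 of these, turned round in 6 and too close to call in 85; this pair is among those counted.

Should a further pair of this class come up, the gap at B3LYP/def2-SVP carries over to B3LYP-D3(BJ)/def2-SVP as it is, within 2.0 kcal/mol in eight cases of ten; the barriers themselves move at least twice as far: 9.3 kcal/mol in the median against 0.9 kcal/mol; these numbers are on the change of level alone, not on how true either level is.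

Here the gap moves by 0.7 kcal/mol and so lies within the 2.0 kcal/mol that eight of ten keep; and the order that is called at B3LYP/def2-SVP cannot be called at B3LYP-D3(BJ)/def2-SVP.

How often such an estimate holds was counted on some computed cases of the class; for further cases it may hold less often.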